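The reacting atoms of `[H]/N=[C:4](/[C:9](O)=[C:7](C)C)[CH3:5]>>C[C:7](C)([C:9](O)=[C:4]=N)[CH3:5]` lie along a chain of three carbons with a methyl group at one end: C4 carries the methyl carbon C5 and a doubly bonded nitrogen bearing one hydrogen, C9 carries a hydroxyl group, and C7 carries two further methyl groups. The steps classed with this one are steps that start from one molecule, taken from two public data sets and computed anew; they share one pattern of bonds with it: a carbon-carbon bond forms, a carbon-carbon bond breaks, a carbon-carbon single bond becomes a double bond and a carbon-carbon double bond becomes a single bond. Of a structure only the changing bonds, and which of them have an atom in common, decide on membership; 10 non-hydrogen atoms is the largest member's size. The reactant is an imine through the nitrogen on C4 and an enol through the hydroxyl group on C9, and a single bond links these two parts at C4 and C9. The double bond of the enol part joins C9 to C7. The methyl carbon C5 is the atom that changes its partner: the bond C5-C4 breaks, and the new bond C5-C7 forms across C9, which stands between C4 and C7. In the same step C9-C4 rises to a double bond and C9-C7 drops to a single bond. At the saddle point the reacting atoms C4, C5, C7 and C9 form a ring of four atoms. In the product C7 is the centre of a tert-butyl group with C5 as its third methyl group, and C4 stands between two double bonds, one to C9 and one to the nitrogen. In this class one molecule passes through the saddle point; its barriers here are measured from the minimum at the reactant end of the path, at B3LYP-D3(BJ)/def2-SVP, gas phase, on that level's own geometries and harmonic frequencies. The zero-point energy is the vibrational energy left at absolute zero; the saddle point's share less the starting point's is added to the electronic barrier. The electronic barrier of this step, 89.9 kcal/mol, becomes 86.9 kcal/mol with zero-point energy: the correction amounts to -3.0 kcal/mol. The class is counted over 812 steps: their median correction is -2.6 kcal/mol, and four in five of them fall between -3.5 kcal/mol and -1.4 kcal/mol; the step told here lies inside that range. On a further step of the class take 2.6 kcal/mol off the electronic barrier and keep a margin of 1.2 kcal/mol: that held in at least four of five counted steps. Applied here the rule yields 87.3 kcal/mol, the calculation 86.9 kcal/mol; that leaves 0.4 kcal/mol, which is inside the margin.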